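`CC[C:8](C(=O)OC)=[N+:4]=[N-:2].C[C:9]#[C:6]Br`

An ethyl group and a methyl ester group sit on C8, the carbon of the diazo unit, and the two alkyne carbons carry a methyl group on C9 and a bromine atom on C6, in the reaction as drawn: `CC[C:8](C(=O)OC)=[N+:4]=[N-:2].C[C:9]#[C:6]Br>>CC[C@@:8]1(C(=O)OC)[N:4]=[N:2][C:9](C)=[C:6]1Br`. As drawn, from left to right, this step is a 1,3-dipolar cycloaddition of a diazo compound to an alkyne.

The diazo compound holds a chain of three atoms, C8, N4 and N2, in which N4 carries the formal positive charge and N2, the terminal nitrogen, carries the formal negative charge. C8 bears no hydrogen: its two substituents are the ethyl group and the ester group, the latter joined through its carbonyl carbon. The partner is a propyne with bromine on its terminal carbon, and neither C6 nor C9 bears hydrogen. Two bonds form, and they join the two ends of the chain to the two alkyne carbons. C8-C6 forms between the diazo carbon and the bromine-bearing carbon. N2-C9 forms between the terminal nitrogen and the methyl-bearing carbon. C8-N4 drops to a single bond, and C6-C9, a triple bond in the alkyne, is a double bond in the product. N4-N2 is drawn as a double bond on both sides of the arrow. The formal charges on N4 and N2 are absent from the product as drawn. New in the product is a five-membered ring of C8, N4, N2, C9 and C6. C8 is now a ring carbon and a stereocentre, drawn in one configuration, with the ethyl and ester groups on it, while C9 keeps its methyl group and C6 its bromine atom.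

The geometries come from B3LYP-D3(BJ)/def2-SVP; the barriers, electronic energies in the gas phase, count from the separated molecules. This step's barrier is 20.1 kcal/mol at M06-2X/def2-TZVP and 17.5 kcal/mol at ωB97M-V/def2-TZVP: it moves by -2.6 kcal/mol. Of its class 226 steps are computed alike: for them that move has a median of -1.9 kcal/mol, and eight of ten lie between -2.4 kcal/mol and -1.4 kcal/mol: this step lies under the lower end of that span. Add the class's median to a barrier at M06-2X/def2-TZVP: in eight of ten or more of these steps the sum lay within 0.5 kcal/mol of the barrier at ωB97M-V/def2-TZVP; on a next step of the class allow for as much. For this step the sum did not come within the allowance: 18.2 kcal/mol, 0.7 kcal/mol from its barrier at ωB97M-V/def2-TZVP.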